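`Clc1cccc([C:9]#[N+:7][O-:1])c1.C[C:2]#[C:8]Br>>C[c:2]1[o:1][n:7][c:9](-c2cccc(Cl)c2)[c:8]1Br`

`CC[C:9]#[N+:7][O-:1].C[C:2]#[C:8]Br>>CC[c:9]1[n:7][o:1][c:2](C)[c:8]1Br`

Read from left to right, both reactions drawn here are of one class: each is a 1,3-dipolar cycloaddition of a nitrile oxide to an alkyne.

Both reactions use the same alkyne: C2 carries a methyl group, C8 carries a bromine atom, and the two are joined by the triple bond C8-C2. Both also use the same working end on the other partner, the nitrile oxide unit, a chain of C9, N7 and O1 with the triple bond C9-N7, a formal plus charge on N7 and a formal minus charge on O1. Two bonds form in the same step, C9-C8 and O1-C2, and no bond breaks as drawn. In both members the oxygen end joins the methyl-bearing carbon, and C9 joins the bromine-bearing carbon. What changes is the one group on C9, an atom that gains a bond in the reaction. In the 3-chlorophenyl member that group is a benzene ring with a chlorine atom at the meta position. In the ethyl member it is a two-carbon chain. Each product is an isoxazole, a five-membered ring of O1, N7, C9, C8 and C2 with no formal charges, holding the methyl group on C2, the bromine atom on C8 and the varied group on C9.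

The geometries come from the gas phase for both media; electronic energy and the level B3LYP-D3(BJ)/def2-SVP apply to every barrier here; two barriers that lie 1.0 kcal/mol or less apart count as too close to call; either member's barrier starts from the separated molecules.

In the gas phase one finds a barrier of 11.6 kcal/mol for the 3-chlorophenyl member and of 10.5 kcal/mol for the ethyl member, a gap of 1.1 kcal/mol with the ethyl member as the lower.

The 3-chlorophenyl member's barrier stands at 12.7 kcal/mol and the ethyl member's at 12.0 kcal/mol in a conductor-like polarizable continuum model of toluene: 0.7 kcal/mol apart, and so too close to call.

From the gas phase to the conductor-like model of toluene the 3-chlorophenyl member's barrier moves by +1.1 kcal/mol and the ethyl member's by +1.5 kcal/mol; the gap, the ethyl member's barrier less the 3-chlorophenyl member's, goes from -1.1 kcal/mol to -0.7 kcal/mol: a move of 0.4 kcal/mol.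

Across 244 counted pairs of 171 reactions in this class, barriers move by 1.1 kcal/mol in the median, gaps by 0.2 kcal/mol, each taken without its sign; in eight of ten pairs the gap moves by 0.5 kcal/mol at most; of the 130 pairs with a called gap in the gas phase the order is the same in the conductor-like model of toluene for 116, the other way round for none and too close to call for 14; this pair is one of those counted.

With a further pair of the class in view, the estimate of the gap in the conductor-like model of toluene is the gap in the gas phase, to within 0.5 kcal/mol in eight cases of ten; against a gap's 0.2 kcal/mol, a barrier's own median move is 1.1 kcal/mol: twice as much or more; these numbers are on the change of medium alone, not on how true the continuum model is.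

The gap of this pair moves by 0.4 kcal/mol, which lies within the 0.5 kcal/mol that covers eight cases of ten; the pair's order, called in the gas phase, comes too close to call in the conductor-like model of toluene.

How often such an estimate holds was counted on some computed cases of the class; for further cases it may hold less often.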